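A: The furan ring, the vinyl link, the triazole ring and the methoxyphenyl group stay the same on both sides of this step, and start and end are drawn alike: `c1cc(ccc1-c1n[nH:5][c:6](n1)[NH:4][C:8](=[O:7])/[CH:2]=[CH:3]/c1occc1)OC`.

B: The moving part is C8-N4, joining the carbonyl carbon to the nitrogen on the triazole ring. No bond forms or breaks: this is a rotation about the bond from carbon to nitrogen in an N-aryl amide. The side of O7 is held by C6 at the outset and by H4 at the finish.

A: Which method stands behind the figures?

B: The origin of both energies and geometries is OrbMol v2, which is a neural network potential.

A: The forecaster had the structures, the kind of step and a remark on the starting form, and no number. It took the start as the usual arrangement of a secondary amide, strengthened by the ring N5-H5 reaching O7 and holding the triazole in the amide plane. It reasoned that rotation had to break that contact as well as the link between N4 and the carbonyl, and that the electron-poor triazole and the vinyl-furan group had already weakened that link. Some energy came back, it judged, through N4 pyramidalising and the ring twisting. For the end it added the usual penalty of H4 facing O7, the lost contact and the triazole pushed against the vinyl hydrogen on C2, with the ring's other nitrogen giving only slight relief, and it placed that end uphill. At the saddle it saw C8-N4 losing its partial double-bond character and stretching.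

B: Gas-phase electronic energy is meant, counted from the first minimum. The calculation returns a barrier of 21.6 kcal/mol and a barrier of 13.1 kcal/mol for the way back. The barrier comes from one starting conformer. The end lies 8.5 kcal/mol above the start.

A: How did the energy forecasts fare?

B: The guess for the barrier, 17.0 kcal/mol, came out 4.6 kcal/mol too low. The guess of 8.0 kcal/mol for the end minus the start ended up 0.5 kcal/mol too low.

A: And the axis itself?

B: At the outset C8-N4 is 1.37 Å, at the top 1.46 Å, at the finish 1.39 Å. The guess for the axis at the transition state, 1.44 Å, turned out 0.02 Å too short. At the top C8-C2 reads 1.47 Å; it is 1.48 Å at the outset and 1.48 Å at the finish. The twist about C8-C2 (zero when flat) stays at about 0° throughout.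

A: What happens to the contact between H5 and O7?

B: H5···O7 is 2.1 Å at the outset, 4.5 Å at the top and 4.8 Å at the finish.

A: How do the groups on N4 travel?

B: The torsion O7-C8-N4-H4 moves from about 180° at the outset to 74° at the top and to about 0° at the finish. The torsion O7-C8-N4-C6 is about 0° at the outset, -58° at the top and about -170° at the finish. At the top both groups on N4 lean toward O7, one on each face of the carbonyl plane. At the top the angle sum at N4 comes to about 340°; it is 360° at the outset and 359° at the finish.

A: Does the triazole ring hold its place?

B: A turn about C6-N4 comes with the motion. At the outset the tilt about C6-N4, counted from flat, is about 0°, at the top about 30°, at the finish about 35°.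

A: What was that method trained on?

B: OrbMol v2 aims to copy ωB97M-V with def2-TZVPD.

A: Is there another route for this bond?

B: Only one of the two ways over the top was computed.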